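`CCC(=O)C(C)(C)[c:5]1[n:9][s:3][c:2](=O)[o:8]1`

Start with what sits on the ring. C5 carries a carbon with two methyl groups and an ethyl ketone on it. The same atom is bonded to N9 and O8 in the ring. C2 sits between S3 and O8 and carries a carbonyl oxygen. The ring has five members and holds one sulfur, one nitrogen and one oxygen.

The step as drawn is `CCC(=O)C(C)(C)[c:5]1[n:9][s:3][c:2](=O)[o:8]1>>CCC(=O)C(C)(C)[C:5]#[N+:9][S-:3].O=[C:2]=[O:8]`.

As drawn, from left to right, this step is a loss of carbon dioxide from a 1,3,4-oxathiazol-2-one to a nitrile sulfide.

Reading the two sides against each other, C5-O8 breaks and S3-C2 breaks. C2 leaves with its two oxygens, and C2-O8 rises to a double bond. The other product keeps C5, N9 and S3 in a chain, drawn with a triple bond from C5 to N9 and a negative charge on S3.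

How hard should that be? The forecaster reasoned that the ring was only weakly stabilised. It reasoned that the bond from sulfur to the carbonyl carbon was the softest in the ring. The forecaster judged that the group on C5 could not conjugate with the ring, so it should neither raise nor lower the barrier much. The forecaster expected a barrier that would call for heating well above room temperature.

And the energy balance? Carbon dioxide should be very stable, but the forecaster thought the nitrile sulfide a high-energy, charge-separated species. The ring should keep some benefit from delocalisation across nitrogen, sulfur and the carbonyl carbon. The forecaster expected the fragmentation to be uphill on electronic energy alone.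

Now for the calculation. What follows is electronic energy at ωB97M-V/def2-TZVP on geometries from B3LYP-D3(BJ)/def2-SVP in the gas phase wherever nothing else is named, with each barrier counted from the reactant at its lowest located minimum.

The climb to the saddle point comes out as a barrier of 38.6 kcal/mol in electronic energy above the reactant at its lowest located minimum at ωB97M-V/def2-TZVP//B3LYP-D3(BJ)/def2-SVP in the gas phase.

The blind forecast of 33.0 kcal/mol for the barrier in electronic energy above the reactant at its lowest located minimum at ωB97M-V/def2-TZVP//B3LYP-D3(BJ)/def2-SVP in the gas phase was 5.6 kcal/mol too low.

Zero-point energy is the first correction, and with it the step shows a barrier of 36.6 kcal/mol in electronic energy with zero-point energy above the reactant at its lowest located minimum at ωB97M-V/def2-TZVP//B3LYP-D3(BJ)/def2-SVP in the gas phase. Enthalpy is next, with a barrier of 37.0 kcal/mol in enthalpy above the reactant at its lowest located minimum at ωB97M-V/def2-TZVP//B3LYP-D3(BJ)/def2-SVP in the gas phase. Free energy then yields a barrier of 35.9 kcal/mol in free energy (harmonic, 1 atm) above the reactant at its lowest located minimum at ωB97M-V/def2-TZVP//B3LYP-D3(BJ)/def2-SVP in the gas phase.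

The treatment of low modes after Grimme places the entropy of each vibration between that of a harmonic oscillator and that of a free rotor, closer to the rotor the softer the vibration, while zero-point energy and enthalpy stay harmonic. Applied here, it leaves a barrier of 35.9 kcal/mol in free energy (low modes after Grimme, 1 atm) above the reactant at its lowest located minimum at ωB97M-V/def2-TZVP//B3LYP-D3(BJ)/def2-SVP in the gas phase.

The standard state is the remaining switch, and it gives a barrier of 35.9 kcal/mol in free energy (harmonic, 1 M) above the reactant at its lowest located minimum at ωB97M-V/def2-TZVP//B3LYP-D3(BJ)/def2-SVP in the gas phase. With both switches thrown, the step has a barrier of 35.9 kcal/mol in free energy (low modes after Grimme, 1 M) above the reactant at its lowest located minimum at ωB97M-V/def2-TZVP//B3LYP-D3(BJ)/def2-SVP in the gas phase.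

Where does the step lead? The geometry method gives a reaction energy in electronic energy between the minima at the two ends of the path at B3LYP-D3(BJ)/def2-SVP in the gas phase that comes to 9.2 kcal/mol. The path shows a reaction energy in electronic energy between the minima at the two ends of the path at ωB97M-V/def2-TZVP//B3LYP-D3(BJ)/def2-SVP in the gas phase that comes to 16.9 kcal/mol. The two products show a reaction energy in electronic energy between the separate, relaxed molecules of the two sides at ωB97M-V/def2-TZVP//B3LYP-D3(BJ)/def2-SVP in the gas phase that comes to 22.1 kcal/mol.

The blind forecast of 8.0 kcal/mol for the reaction energy in electronic energy between the separate, relaxed molecules of the two sides at ωB97M-V/def2-TZVP//B3LYP-D3(BJ)/def2-SVP in the gas phase was 14.1 kcal/mol too low.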